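`Cl[C:4]([CH:1]=[C:8]=[O:10])=[O:9].[CH:5]#[CH:7]>>Cl[c:4]1[cH:1][c:8](=[O:10])[cH:7][cH:5][o:9]1`

`CC(=O)OC[C:4](=[O:9])[CH:1]=[C:8]=[O:10].[CH:5]#[CH:7]>>CC(=O)OC[c:4]1[o:9][cH:5][cH:7][c:8](=[O:10])[cH:1]1`

Taken from left to right as drawn, the one reaction is a [4+2] cycloaddition of an alpha-oxoketene with an alkyne to a 4H-pyran-4-one and so is the other.

In the chloro member and the acetoxymethyl member alike, the left-hand side holds ethyne, with its triple bond C5-C7, and an open chain: the carbonyl carbon C4, double-bonded to O9, is joined to C1, and C1 is double-bonded to the ketene carbon C8, which carries O10. The right-hand side of each is a single molecule, a six-membered ring of O9, C4, C1, C8, C7 and C5, with O10 outside the ring on C8. Two bonds form, O9-C5 and C8-C7, and none breaks. C4-C1 rises to a double bond, while O9-C4 and C1-C8 each drop to a single bond and C5-C7 drops to a double bond. The one group that is changed stands on C4, an atom whose bonds change, on both sides of each reaction: on the left C4 is the carbonyl carbon of the chain, on the right the ring carbon between O9 and C1. In the chloro member this group is a chlorine atom. In the acetoxymethyl member a methylene carbon is attached to C4, and the ester part lies further off, beyond that methylene carbon.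

Structures are not part of the comparison: reactants and products are those optimised at B3LYP-D3(BJ)/def2-SVP for both levels; the four reaction energies are electronic energies, computed for the gas phase; for both members the reaction energy is taken between the separate, relaxed molecules of the two sides, right-hand side less left-hand side; reaction energies are ranked with their signs, the more negative being the lower, and not ranked at 1.0 kcal/mol or less apart. The chloro member has a reaction energy of -52.1 kcal/mol at B3LYP-D3(BJ)/def2-SVP, the acetoxymethyl member one of -61.4 kcal/mol; the two differ by 9.3 kcal/mol, with the acetoxymethyl member the lower. At ωB97M-V/def2-TZVP the reaction energy of the chloro member is -47.4 kcal/mol and that of the acetoxymethyl member -56.4 kcal/mol, so that the acetoxymethyl member lies 9.0 kcal/mol lower. Run the acetoxymethyl member's reaction forwards and the chloro member's backwards, on paper: the energy of that exchange is the acetoxymethyl member's reaction energy less the chloro member's. The chloro member's reaction energy shifts by +4.7 kcal/mol between B3LYP-D3(BJ)/def2-SVP and ωB97M-V/def2-TZVP; the acetoxymethyl member's shifts by +5.0 kcal/mol; the difference between the two changes by 0.3 kcal/mol, from -9.3 kcal/mol to -9.0 kcal/mol. For this class the count runs over 333 pairs, which draw on 229 reactions: a reaction energy shifts by 6.0 kcal/mol in the median, a difference by 0.6 kcal/mol (sizes only); eight in ten differences change by 1.4 kcal/mol at most; ranking is possible at B3LYP-D3(BJ)/def2-SVP for 217 pairs: at ωB97M-V/def2-TZVP the ranking comes out the same in 194, opposite in none, too close to call in 23; this pair was itself counted. On a further pair from this class, estimate the difference at ωB97M-V/def2-TZVP by the one at B3LYP-D3(BJ)/def2-SVP; eight times out of ten the two lie within 1.4 kcal/mol; the lower member stays the lower in 194 of 217 pairs that can be ranked; the 0.6 kcal/mol of a difference compares with 6.0 kcal/mol for a reaction energy on its own: at least double; agreement between the two settings is counted; the accuracy of either level is a separate matter. For this pair the rule is off by 0.3 kcal/mol, a miss within the 1.4 kcal/mol that covers eight pairs in ten; the ranking is the same both times: the acetoxymethyl member lies lower at B3LYP-D3(BJ)/def2-SVP and at ωB97M-V/def2-TZVP.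

How often such an estimate holds was counted on some computed cases of the class; for further cases it may hold less often.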